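`C[N+:6](C)([O-:1])[CH2:5][CH2:8]C(F)(F)C(F)(F)F`

The formally positive nitrogen N6 of the reactant `C[N+:6](C)([O-:1])[CH2:5][CH2:8]C(F)(F)C(F)(F)F` bears two methyl groups, the formally negative oxygen O1 and the methylene carbon C5; next to C5 stands C8, which bears the hydrogen H8, a second hydrogen and a pentafluoroethyl group. The step is drawn as `C[N+:6](C)([O-:1])[CH2:5][CH2:8]C(F)(F)C(F)(F)F>>C[N:6](C)[OH:1].FC(F)(F)C(F)(F)[CH:8]=[CH2:5]`. As drawn, from left to right, this step is a Cope elimination.

Within the pentafluoroethyl group, the carbon joined to C8 bears two fluorines and a trifluoromethyl group. The product side has two neutral molecules. One is the hydroxylamine `C[N:6](C)[OH:1]`, in which N6 is bonded to O1 and O1 to the former H8. The other is the alkene `[CH2:5]=[CH:8]C(F)(F)C(F)(F)F`, whose terminal methylene carbon C5 is doubly bonded to C8, and C8 bears the remaining hydrogen and the pentafluoroethyl group. H8 passes from C8 to O1: H8-O1 is the new bond and H8-C8 is gone. C5-N6 breaks as well, and that cut separates the nitrogen fragment from the four-carbon chain. C8-C5 rises to a double bond. The formal charges of N6 and O1 are absent from the product side, where O1 is a hydroxyl oxygen.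

Only the level of the energy changes: the geometries are those of B3LYP-D3(BJ)/def2-SVP; the energies are electronic, in the gas phase; reaction energies are differences between the separate, relaxed molecules of the two sides. This step's reaction energy is 10.1 kcal/mol at B3LYP-D3(BJ)/def2-SVP and 7.4 kcal/mol at B3LYP-D3(BJ)/def2-TZVP, a shift of -2.7 kcal/mol. For this class (61 counted steps), the shift has its median at -3.0 kcal/mol; -4.3 kcal/mol to -2.0 kcal/mol holds eight of ten; among those counted, this step lies inside that span. Given a further step of the class, the estimate of the reaction energy at B3LYP-D3(BJ)/def2-TZVP is the value at B3LYP-D3(BJ)/def2-SVP less 3.0 kcal/mol, allowing 1.3 kcal/mol, as far as that span reaches from the median; the margin tells how well the one level can stand in for the other in this class, not how accurate either is. Worked on this step, 10.1 kcal/mol less 3.0 kcal/mol makes 7.1 kcal/mol; the calculation at B3LYP-D3(BJ)/def2-TZVP has 7.4 kcal/mol; 0.3 kcal/mol apart, inside the margin.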